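On seeing the two structures, the forecaster thought of a ring closure in which both ends of one molecule add across the triple bond of the other. Let us put them on the board. Partner A is `[CH2-:5]/[N+:1](C)=[CH:4]/C#N`, which bears N1, C4 and C5, and partner B is `[CH:2]#[C:9]C(C)(C)C`, which bears C2 and C9. As drawn, N1 carries a methyl group and the formal positive charge, C5 is the methylene end with the formal negative charge, and C4 bears the cyano group. On the other molecule C2 is the terminal carbon with its hydrogen, and C9 carries the tert-butyl group. The product `CN1CC(C(C)(C)C)=C[C@@H]1C#N` is a five-membered ring.

Now we follow the forecaster's reasoning. The forecaster reasoned that the cyano group would pull electron density away from C4, so that the nucleophilic character should gather on C5, which is probably mistaken: the cyano group stabilises negative charge on C4, making that the likelier nucleophilic end. It reasoned that C5 would nevertheless have to approach the carbon shielded by the tert-butyl group, while C4 should meet the open terminal carbon. The forecaster concluded that the C5-C9 contact should stay the longer one at the saddle point, and that C4-C2 would be the shorter.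

For the barrier, the forecaster argued that the alkyne would get no help from its alkyl group, and that the cyano group should stabilise the ylide somewhat. It thought that bringing two molecules into one would add a further cost in free energy. The forecaster also expected a strongly exothermic reaction. It inferred that the saddle point should look like the reactants, with long forming bonds.

We turn to the calculation, geometry first. At the cyano-bearing end, the optimised saddle point has C4-C2 measuring 2.44 Å at the transition state. The forecast of 2.25 Å for C4-C2 is 0.19 Å shorter than the calculated value. At the methylene end we find C5-C9 measuring 2.43 Å. For this second contact, the forecast of 2.55 Å for C5-C9 is 0.12 Å longer than the calculated value and counts as a hit. The two contacts come out almost equal, though, so the guess that C5-C9 would stay the longer one does not hold.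

Next we ask how far the bonding has come. A word on the bookkeeping: bond orders are Wiberg bond orders in the IAO basis and charges are IAO charges, at B3LYP-D3(BJ)/def2-SVP. Within that scheme, C4-C2 has covered 22% of the way to its product bond order at the transition state, and C5-C9 has covered 23% of the way to its product bond order. The triple bond appears as C2-C9 with a bond order of 2.61. On the position of the saddle point along the path, the blind forecast that the transition state would be early holds: the saddle point is early.

What remains is the height of the climb. Our convention on the board: barriers are counted from the separated molecules; unless something else is named they are given in free energy (low modes after Grimme, 1 atm), in the gas phase, at ωB97M-V/def2-TZVP//B3LYP-D3(BJ)/def2-SVP. We split the electronic part between the two molecules, and the 6.8 kcal/mol of electronic energy to distort partner A, the 9.2 kcal/mol of electronic energy to distort partner B and the electronic interaction energy of -14.6 kcal/mol between them add up to the barrier of 1.4 kcal/mol in electronic energy above the separated molecules at B3LYP-D3(BJ)/def2-SVP in the gas phase. The overall change from reactants to ring comes out as a reaction energy of -59.2 kcal/mol in free energy (low modes after Grimme, 1 atm) between the separate, relaxed molecules of the two sides at ωB97M-V/def2-TZVP//B3LYP-D3(BJ)/def2-SVP in the gas phase. Finally, for the climb itself the computation yields a barrier of 17.6 kcal/mol in free energy (low modes after Grimme, 1 atm) above the separated molecules at ωB97M-V/def2-TZVP//B3LYP-D3(BJ)/def2-SVP in the gas phase. Set against that number, the blind forecast of 20.0 kcal/mol for the barrier in free energy (low modes after Grimme, 1 atm) above the separated molecules at ωB97M-V/def2-TZVP//B3LYP-D3(BJ)/def2-SVP in the gas phase lies 2.4 kcal/mol over the calculated value.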